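`CC[C@:7]1(c2cccc([N+](=O)[O-])c2)[CH2:3][C:8](=O)[O:4]1`

The bonds to be made and broken among C3, C7, C8 and O4 are read from the labelled reaction: `CC[C@:7]1(c2cccc([N+](=O)[O-])c2)[CH2:3][C:8](=O)[O:4]1>>CC[C:7](c1cccc([N+](=O)[O-])c1)=[CH2:3].O=[C:8]=[O:4]`. As drawn, from left to right, this step is a loss of carbon dioxide from a beta-lactone ([2+2] cycloreversion to an alkene). The reactant, `CC[C@:7]1(c2cccc([N+](=O)[O-])c2)[CH2:3][C:8](=O)[O:4]1`, contains a four-membered lactone ring. The ring runs from C7 through the methylene carbon C3 to the carbonyl carbon C8, then on to the ring oxygen O4 and back to C7. C8 bears no hydrogen; its partners are C3, O4 and an unlabelled carbonyl oxygen. C7 has four different partners: O4, C3, an ethyl group and a phenyl ring with a nitro group meta to C7. The drawing gives C7 a defined configuration. Two separate molecules stand on the product side. One is the alkene `[CH2:3]=[C:7](CC)c1cccc([N+](=O)[O-])c1`, whose double bond joins the terminal methylene carbon C3 to C7; C7 is drawn here with three partners and has no configuration to specify. The other is carbon dioxide, `O=[C:8]=[O:4]`, in which C8 is double-bonded to O4 and to the former carbonyl oxygen. C3-C8 breaks, and C7-O4 breaks; these two bonds are opposite edges of the ring. C3-C7 rises to a double bond, and O4-C8 rises to a double bond. Both of these atom pairs are already bonded in the ring, and the product side has no bond between atoms that are unbonded in the reactant. By reaction energy is meant the difference between the separate, relaxed molecules of the two sides; the geometries come from B3LYP-D3(BJ)/def2-SVP and stay the same at both levels; electronic energies in the gas phase are used throughout. This step's reaction energy reads -8.0 kcal/mol at B3LYP-D3(BJ)/def2-SVP and -6.7 kcal/mol at ωB97M-V/def2-TZVP; that is a shift of +1.3 kcal/mol. Among the 172 steps counted for this class, the same change of level shifts the reaction energy by +1.2 kcal/mol in the median, by +0.3 kcal/mol to +1.7 kcal/mol in eight of ten; this step is among those counted and lies inside that span. As to a further step of the class, the reaction energy at ωB97M-V/def2-TZVP is estimated as the one at B3LYP-D3(BJ)/def2-SVP plus 1.2 kcal/mol, allowing 0.9 kcal/mol, that span's farthest reach from its median; such a margin covers the move from one level to the other and says nothing of the error left at the second. Worked on this step, -8.0 kcal/mol plus 1.2 kcal/mol makes -6.8 kcal/mol, where ωB97M-V/def2-TZVP gives -6.7 kcal/mol; the difference, 0.1 kcal/mol, is inside the margin.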